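`COC(=O)c1cccc(-[n:8]2[n:5][c:4](C)[o:9][c:7]2=O)c1`

Two bonds have to break in this step, C4-O9 and N8-C7, and no new bond between atoms that were apart has to form. The reaction as drawn is `COC(=O)c1cccc(-[n:8]2[n:5][c:4](C)[o:9][c:7]2=O)c1>>COC(=O)c1cccc([N-:8][N+:5]#[C:4]C)c1.O=[C:7]=[O:9]`.

The step drawn here, read from left to right, is a loss of carbon dioxide from a 1,3,4-oxadiazol-2(3H)-one to a nitrile imine.

In the reactant, `COC(=O)c1cccc(-[n:8]2[n:5][c:4](C)[o:9][c:7]2=O)c1`, the five-membered ring runs from N8 through N5, C4, O9 and C7 and back to N8. C4 bears a methyl group, C7 bears the exocyclic carbonyl oxygen, and N8 bears the benzene ring, which carries the methyl ester group at its meta position. The two bonds that break are both ring bonds, and they cut the ring into two fragments. One fragment holds C7 and O9 and departs as `O=[C:7]=[O:9]`, in which C7 is joined to its exocyclic oxygen and to O9 by two double bonds. The other holds N8, N5 and C4 and stays attached to the benzene ring as `C[C:4]#[N+:5][N-:8]c1cccc(C(=O)OC)c1`. As drawn there, C4 and N5 share a triple bond, N5 carries a positive formal charge and N8 a negative one. Each broken bond ties one fragment to the other: C4-O9 joins C4 to O9, and N8-C7 joins N8 to C7.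

The drawing tells which atoms part company. What it leaves open is how high the path climbs, where its summit lies, and how the two ring bonds look along the way.

Barriers are counted from the minimum at the reactant end of the path; unless something else is named they are given in electronic energy, in the gas phase, at B3LYP-D3(BJ)/def2-SVP. By bond order is meant the Wiberg bond order in the IAO basis.

What lengths and bond orders do C4-O9 and N8-C7 show on the way up? At 50% of the stretch of the path in which the bonds change the electronic energy at B3LYP-D3(BJ)/def2-SVP in the gas phase is 53.2 kcal/mol above the minimum at the reactant end of the path, with C4-O9 at 2.26 Å (bond order 0.18), N8-C7 at 1.73 Å (0.58).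

Where does the transition state lie? The transition state lies at 54% of the stretch of the path in which the bonds change. Judged by how far the bond changes have come, the transition state is late.

How high does it stand? The climb comes out as a barrier of 53.4 kcal/mol in electronic energy above the minimum at the reactant end of the path at B3LYP-D3(BJ)/def2-SVP in the gas phase. Beside it stands a barrier of 58.9 kcal/mol in electronic energy above the minimum at the reactant end of the path at ωB97M-V/def2-TZVP//B3LYP-D3(BJ)/def2-SVP in the gas phase. The path has a single stage.

Look again at C4-O9 and N8-C7: at 98% of the stretch of the path in which the bonds change the electronic energy at B3LYP-D3(BJ)/def2-SVP in the gas phase is 44.8 kcal/mol above the minimum at the reactant end of the path, with C4-O9 at 2.76 Å (bond order 0.01), N8-C7 at 2.23 Å (0.14). At 98% of that stretch the path is not yet at its end: the energy there lies 7.6 kcal/mol above the minimum at the product end of the path. For the whole step the calculation gives a reaction energy in electronic energy between the minima at the two ends of the path at B3LYP-D3(BJ)/def2-SVP in the gas phase that comes to 37.2 kcal/mol.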